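Two bonds to watch in `CO[C:2]([O:1][C@H:3](c1ccccn1)[CH:6]=[CH2:8])=[CH2:4]>>CO[C:2](=[O:1])[CH2:4][CH2:8]/[CH:6]=[CH:3]\c1ccccn1`: C4-C8 forms and O1-C3 breaks. Around them the rest of the frame changes too: C2-O1 rises to a double bond, C3-C6 rises to a double bond, C4-C2 drops to a single bond and C6-C8 drops to a single bond.

Reading the drawing atom by atom, O1 is bonded to both C2 and C3. C2 carries the methoxy group and the methylene end C4. C3 carries the pyridine ring and the alkene unit C6 and C8. C4 and C8 are the two terminal carbons of the chain C4, C2, O1, C3, C6, C8, so the new bond joins its two ends.

All four paths make and break these same bonds. What differs is the name of the path. The C3-C6 double bond of the product is drawn Z in `CO[C:2](=[O:1])[CH2:4][CH2:8]/[CH:6]=[CH:3]\c1ccccn1` and E in `CO[C:2](=[O:1])[CH2:4][CH2:8]/[CH:6]=[CH:3]/c1ccccn1`. At the transition state the six reacting atoms form a ring, a chair on two paths and a boat on the other two. That gives four names: the boat Z-alkene, chair Z-alkene, chair E-alkene and boat E-alkene paths. Two of the drawn reactants are mirror images: `C=C[C@H](OC(=C)OC)c1ccccn1` on the boat Z-alkene path and `C=C[C@@H](OC(=C)OC)c1ccccn1` on the chair Z-alkene path. The hand drawn is arbitrary, as either enantiomer can take either path.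

Questions to keep open. How far have the two bonds come at each transition state? How high is each barrier? What goes with the barrier across the four paths?

For the progress figures, by bond order is meant the Wiberg bond order in the IAO basis, at B3LYP-D3(BJ)/def2-SVP.

Take the boat Z-alkene path: C4-C8 has covered 16% of the way to its product bond order at the transition state of the boat Z-alkene path, while O1-C3 has covered 49% of the way to its product bond order. Now the chair Z-alkene path, same two bonds: C4-C8 has covered 19% of the way to its product bond order at the transition state of the chair Z-alkene path, and O1-C3 has covered 46% of the way to its product bond order. Over to the chair E-alkene path: C4-C8 has covered 20% of the way to its product bond order at the transition state of the chair E-alkene path, and O1-C3 has covered 49% of the way to its product bond order. Then the boat E-alkene path: C4-C8 has covered 16% of the way to its product bond order at the transition state of the boat E-alkene path, and O1-C3 has covered 48% of the way to its product bond order.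

Now the heights. Convention for everything below: unless something else is named, barriers are counted from the reactant at its lowest located minimum and given in electronic energy, in the gas phase, at ωB97M-V/def2-TZVP//B3LYP-D3(BJ)/def2-SVP. Side by side, the four paths come out in rising order of the barrier in electronic energy above the reactant at its lowest located minimum at ωB97M-V/def2-TZVP//B3LYP-D3(BJ)/def2-SVP in the gas phase: the chair E-alkene path, 23.3 kcal/mol; the boat E-alkene path, 24.7 kcal/mol; the chair Z-alkene path, 26.3 kcal/mol; the boat Z-alkene path, 28.1 kcal/mol.

Take the pair that shares the E-alkene product and differs in the ring shape: the chair E-alkene path is favoured over the boat E-alkene path, of the paths computed, and the barrier in electronic energy above the reactant at its lowest located minimum at ωB97M-V/def2-TZVP//B3LYP-D3(BJ)/def2-SVP in the gas phase of the chair E-alkene path lies 1.4 kcal/mol below that of the boat E-alkene path. Keeping the chair ring and switching the alkene, the barrier in electronic energy above the reactant at its lowest located minimum at ωB97M-V/def2-TZVP//B3LYP-D3(BJ)/def2-SVP in the gas phase of the chair Z-alkene path lies 3.0 kcal/mol above that of the chair E-alkene path. Switching both, the barrier in electronic energy above the reactant at its lowest located minimum at ωB97M-V/def2-TZVP//B3LYP-D3(BJ)/def2-SVP in the gas phase of the chair E-alkene path lies 4.8 kcal/mol below that of the boat Z-alkene path.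

What sets the transition states apart? Where do they sit along the path? The transition state is early in all four paths. And how evenly do the two bonds share the change? As one number per path, in rising order of the synchronicity at the transition state: the boat E-alkene path, 0.49, and the boat Z-alkene path, 0.50, about the same; the chair E-alkene path, 0.58, and the chair Z-alkene path, 0.58, about the same.

Last stop, the two ends of each path. Now the reaction energies, in rising order of the reaction energy in electronic energy between the reactant and the product, each at its lowest located minimum at ωB97M-V/def2-TZVP//B3LYP-D3(BJ)/def2-SVP in the gas phase: the boat E-alkene path, -38.5 kcal/mol, and the chair E-alkene path, -38.5 kcal/mol, about the same; the boat Z-alkene path, -36.5 kcal/mol, and the chair Z-alkene path, -36.5 kcal/mol, about the same. Does the reaction energy go along with the barrier here?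

Among the four paths, in every pair that differs in both, the lower barrier in electronic energy above the reactant at its lowest located minimum at ωB97M-V/def2-TZVP//B3LYP-D3(BJ)/def2-SVP in the gas phase goes with the lower reaction energy between the reactant and the product, each at its lowest located minimum; in two further pairs the barrier differs though the reaction energy does not.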